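The first reaction is `C/[CH:11]=[N:8]\[C:2](C)=[C:9](/C)O>>C[CH:11]1[N:8]=[C:2](C)[C:9]1(C)O`, and the second reaction is `C/[CH:6]=[C:13](\N)[NH:1][NH2:12]>>[H]/[N:12]=[NH+:1]\[C-:13](N)[CH2:6]C`. Each drawing runs from one open molecule to one product, and each is read here atom by atom.

Start with the first reaction. What goes in is an open chain of four heavy atoms, C11, N8, C2 and C9, and each carbon of that chain bears a methyl group. C11 also bears a hydrogen and is doubly bonded to N8. N8 is singly bonded to C2, and C2 is doubly bonded to C9, which also bears a hydroxyl group. The molecule is an enol whose carbon-carbon double bond is joined through N8 to a carbon-nitrogen double bond.

C9 and C11 stand at the two ends of the chain, and that is where the new bond appears. C9-C11 forms and closes a ring of four atoms: C11, N8, C2 and C9. C9-C2 drops to a single bond. C2-N8 rises to a double bond. C11-N8 drops to a single bond. One bond forms in this reaction and none breaks outright; the other three change their order. Every hydrogen stays on the atom that carried it, the hydroxyl group stays on C9, and each methyl group stays on its carbon.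

The product holds what the reactant did not: a four-membered ring with one double bond in it, between N8 and C2. C9 now carries four single bonds, to its methyl group, its hydroxyl group, C2 and C11. C11 also carries four single bonds, to its methyl group, its hydrogen, N8 and C9. The carbon-carbon double bond of the enol is gone. At the transition state the reacting atoms form a ring of four atoms.

What does it take to close the ring at C9 and C11?

All barriers here stand at ωB97M-V/def2-TZVP on geometries from B3LYP-D3(BJ)/def2-SVP in the gas phase; each barrier is counted from the minimum at the reactant end of the path. Temperature 298.15 K; zero-point and thermal terms from a frequency calculation at B3LYP-D3(BJ)/def2-SVP. The barrier of the first reaction, kind by kind, in kcal/mol: 38.4 (electronic energy), 37.5 (with zero-point energy), 37.0 (enthalpy), 38.1 (free energy, harmonic, 1 atm), 38.0 (free energy, low modes after Grimme, 1 M).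

The second reaction starts from another chain of four heavy atoms: C6, C13, N1 and N12. C6 bears a methyl group and a hydrogen and is doubly bonded to C13. C13 bears an amino group and is singly bonded to N1. N1 bears a hydrogen and is singly bonded to N12, and N12 carries two hydrogens, one of which is H12. The molecule joins a carbon-carbon double bond to a pair of linked nitrogens.

Here a hydrogen travels. N12-H12 breaks and C6-H12 forms, which takes H12 from the outer nitrogen of the chain to the outer carbon. C13-C6 drops to a single bond, and N1-N12 rises to a double bond. At the transition state the reacting atoms H12, N12, N1, C13 and C6 form a ring of five atoms. The heavy atoms stay an open chain: the drawn product holds no ring.

At the end of the arrow, C6 carries two hydrogens and, with its methyl group, makes an ethyl group on C13. N12 is left with one hydrogen and a double bond to N1. The drawn product also carries formal charges that the reactant lacks: a plus on N1 and a minus on C13, on neighbouring atoms, with the molecule neutral overall. C13 is drawn with three bonds, to its amino group, to N1 and to C6.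

And the passage of H12 from N12 to C6?

For the second reaction, in kcal/mol: 39.1 in electronic energy, 35.8 with zero-point energy, 35.3 as an enthalpy, 36.6 as a free energy (harmonic, 1 atm), 36.5 as a free energy (low modes after Grimme, 1 M).

Each drawing has one molecule on its left-hand side.

From 1 atm to 1 M neither free-energy barrier moves: in each reaction one species becomes one saddle point. What is left of the last step once the standard state is set aside, -0.1 in the first reaction and -0.1 kcal/mol in the second, is the low modes' treatment after Grimme.

Now lay the two drawings next to each other. Both reactants are neutral open chains of four heavy atoms with a carbon-carbon double bond in the chain, and both carry methyl groups. The first reactant holds eight heavy atoms in all, the second six. Oxygen stands in the first alone, as a hydroxyl group; the first holds one nitrogen, inside its chain, and the second holds three, two of them in a linked pair at the end of its chain and one in the amino group.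

The ends of the chains behave in two ways. In the first reaction the two ends meet and a ring closes; in the second reaction the chain stays open and a hydrogen goes from one end to the other. Two double bonds go in and one comes out of the first; one goes in and one comes out of the second, between another pair of atoms. The first product is free of formal charges, and the second carries a plus and a minus. Counted off the drawings, the first reaction has eleven bonds to hydrogen on each side of the arrow, the second nine on each side, with one hydrogen on a new atom.

Across the pair, in the second reaction a hydrogen is among the atoms whose bonds form or break, in the first reaction none is; both start from one molecule and end as one; the two are paired because their electronic barriers lie within 5.0 kcal/mol, their heavy atoms within three, they share no molecule and are not of one class. In electronic energy the two barriers lie within 1.0 kcal/mol of each other; in free energy (low modes after Grimme, 1 M) the first reaction's is the higher by 1.5 kcal/mol. Step by step, the first reaction's barrier less the second's changes by +2.4 with zero-point energy, by 0.0 on the way to enthalpy, by -0.2 on the way to free energy and by 0.0 kcal/mol in the last step: together +2.2 kcal/mol, from -0.7 kcal/mol in electronic energy to +1.5 kcal/mol in free energy (low modes after Grimme, 1 M); a plus raises the first reaction's barrier against the second's. No other step moves the gap as far as zero-point energy does; in 74 of every 100 pairs of this kind (a hydrogen at the changing bonds in one reaction alone; both from one molecule to one) drawn as this one is, computed alike, in which one step leads at all, the same step leads. Adding zero-point energy moves the second reaction's barrier by -3.3 and the first reaction's by -0.9 kcal/mol: the second reaction's step is the lower by 2.4 kcal/mol.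

N12-H12, the bond that breaks, sits at the outer end of the open chain of the second reaction, on the terminal nitrogen N12.

In the calculation, above 2,500 cm-1 the first reaction has eleven modes in the reactant and eleven at the saddle point, the second nine and eight; in both the first count equals the number of bonds to hydrogen atoms; in the second reaction one bond to hydrogen breaks, N12-H12, and one such mode is missing at the saddle point; in the first reaction none breaks and none is missing. With the stretches of bonds to hydrogen set apart from everything else, the first reaction's zero-point step has -0.2 from the modes above 2,500 cm-1 and -0.7 kcal/mol from all other modes together, the second's -5.2 and +1.9 kcal/mol: the part of the modes above 2,500 cm-1 is the lower in the second reaction, by 5.0 kcal/mol. For the pair drawn here, where H12 passes from N12 to C6 in the second reaction, the zero-point step is the lower where a hydrogen is among the atoms whose bonds form or break, as in 79 of 100 pairs of this kind; here every pair of the kind is counted, whichever step leads, and only the two zero-point steps are compared. Stretches of bonds to hydrogen make up the modes above 2,500 cm-1; the second reaction's saddle point has one such stretch fewer than the reactant, that of the bond to hydrogen that breaks, and that stretch's zero-point energy comes off the barrier; of the 5.0 kcal/mol that the modes above 2,500 cm-1 put between the two zero-point steps, all other modes together take back 2.6 kcal/mol.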